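The formyl member: `O=c1o[cH:2][cH:3][cH:7][cH:6]1.C[C:5](C)=[CH:8]C=O>>C[C:5]1(C)[C@H:6]2C(=O)O[C@H:2]([CH:3]=[CH:7]2)[C@@H:8]1C=O`

The chloro member: `O=c1o[cH:2][cH:3][cH:7][cH:6]1.C[C:5](C)=[CH:8]Cl>>C[C:5]1(C)[C@H:6]2C(=O)O[C@H:2]([CH:3]=[CH:7]2)[C@@H:8]1Cl`

The pair shown is made of two reactions of a single class: each time, from left to right as drawn, a Diels-Alder reaction of a 2-pyrone with an alkene.

The pyrone on the left-hand side is the same in both reactions, and so is the core of the alkene partner: C5 carries two methyl groups and is double-bonded to C8, which carries one hydrogen and one further group. Each right-hand side is a single bicyclic molecule holding every atom of the two left-hand molecules.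

The bond changes read the same way for both members. Two bonds form, C6-C5 and C2-C8, and each joins a carbon of the pyrone ring to a carbon of the alkene. The C5-C8 double bond of the alkene drops to a single bond. In the pyrone ring, C6-C7 and C3-C2 drop to single bonds, and C7-C3 rises to a double bond. The new bonds close a carbon ring through C2, C3, C7, C6, C5 and C8, and the ester link of the pyrone now bridges C2 and C6.

The one group that is changed is the further group on C8: a formyl group in the formyl member, a chlorine atom in the chloro member. On each side it sits directly on an atom whose bonds change: on the left, on the alkene carbon C8; on the right, on the ring carbon C8, now bonded to C5 and C2.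

Either member's reaction energy is a difference between the separate, relaxed molecules of the two sides: right-hand side less left-hand side; a difference of 1.0 kcal/mol or less is too close to call; above that, the lower reaction energy is the more negative or less positive one; reactants and products keep the structures optimised at B3LYP-D3(BJ)/def2-SVP, at whichever level their energy is computed; the four reaction energies are electronic energies, computed for the gas phase.

At B3LYP-D3(BJ)/def2-SVP the reaction energy of the formyl member is -18.2 kcal/mol and that of the chloro member -22.3 kcal/mol: a difference of 4.1 kcal/mol, and the chloro member lies lower.

At B3LYP-D3(BJ)/def2-TZVP, -12.0 kcal/mol is computed as the reaction energy of the formyl member, -15.5 kcal/mol as that of the chloro member, so that the chloro member lies 3.5 kcal/mol lower.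

Run the chloro member's reaction forwards and the formyl member's backwards, on paper: the energy of that exchange is the chloro member's reaction energy less the formyl member's.

Putting B3LYP-D3(BJ)/def2-TZVP in place of B3LYP-D3(BJ)/def2-SVP shifts the formyl member's reaction energy by +6.2 kcal/mol and the chloro member's by +6.8 kcal/mol; that takes the difference from -4.1 kcal/mol to -3.5 kcal/mol: a change of 0.6 kcal/mol.

The count for this class covers 168 pairs built from 123 reactions: by size, reaction energies shift by 6.5 kcal/mol in the median and differences change by 0.4 kcal/mol; eight in ten differences change by no more than 0.8 kcal/mol; a lower member is named at B3LYP-D3(BJ)/def2-SVP in 118 pairs; at B3LYP-D3(BJ)/def2-TZVP that member stays lower in 109, gives way in none, and the call is too close in 9; the pairs counted for the class include this pair.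

For one more pair from the class, take the difference as it stands at B3LYP-D3(BJ)/def2-SVP and use that value at B3LYP-D3(BJ)/def2-TZVP: eight pairs out of ten stay within 0.8 kcal/mol; the ranking is kept in 109 of 118 ranked pairs; single reaction energies are shifted at least twice as much, 6.5 kcal/mol against 0.4 kcal/mol in the median; the 0.8 kcal/mol reflects how the differences scatter, not how accurate either level is.

The rule, applied to this pair, misses by 0.6 kcal/mol, within the 0.8 kcal/mol allowed; and the chloro member keeps the lower reaction energy from B3LYP-D3(BJ)/def2-SVP to B3LYP-D3(BJ)/def2-TZVP.

How often such an estimate holds was counted on some computed cases of the class; for further cases it may hold less often.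

B3LYP-D3(BJ)/def2-TZVP puts the reaction energies too high: on the same geometries ωB97M-V/def2-TZVP gives -25.9 kcal/mol for the formyl member and -28.0 kcal/mol for the chloro member.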